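How high is the barrier of this step, and how much does the number depend on the level of theory?

Let us read the bonds off the drawn reaction: `CC(C)[C:9]1=[C:5](C)[CH2:3]N(C)[CH2:8]1>>CC(C)[c:9]1[c:5](C)[cH:3]n(C)[cH:8]1.[H][H]`. H8-C8 breaks, C3-H3 breaks, and H8-H3 forms, so two hydrogens leave the ring as one molecule. The ring has five members: C3, C5, C9, C8 and the nitrogen. C3 and C8 are both bonded to that nitrogen, which carries a methyl group; C5 carries a methyl group and C9 an isopropyl group. In the ring, C8-C9 and C5-C3 gain double-bond character, and C9-C5 drops to a single bond. As drawn, from left to right, this step is a loss of dihydrogen from a five-membered ring (a 1,4-elimination across the ring).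

The saddle point and the minima on both sides were optimised at B3LYP-D3(BJ)/def2-SVP, and every other level here is a single point on those geometries. That leaves two questions open. How high does the saddle point stand above the reactant? And what does each change of level do to that number?

Unless something else is named, an energy here is an electronic energy at B3LYP-D3(BJ)/def2-SVP in the gas phase, and a barrier is counted from the reactant at its lowest located minimum. Let us take the shifts ahead of the barriers themselves, one level at a time. In electronic energy in the gas phase, the change from B3LYP-D3(BJ)/def2-SVP to B3LYP/6-31G(d)//B3LYP-D3(BJ)/def2-SVP raises the barrier, counted from the reactant at its lowest located minimum, by 4.4 kcal/mol. The next two levels share one functional and differ in basis set: in electronic energy in the gas phase, the change from B3LYP-D3(BJ)/def2-SVP to M06-2X/6-311+G(d,p)//B3LYP-D3(BJ)/def2-SVP raises the barrier, counted from the reactant at its lowest located minimum, by 3.8 kcal/mol, and in electronic energy in the gas phase, the change from B3LYP-D3(BJ)/def2-SVP to M06-2X/def2-TZVP//B3LYP-D3(BJ)/def2-SVP raises the barrier, counted from the reactant at its lowest located minimum, by 3.5 kcal/mol. Then comes another functional, and in electronic energy in the gas phase, the change from B3LYP-D3(BJ)/def2-SVP to PBE0-D3(BJ)/def2-TZVP//B3LYP-D3(BJ)/def2-SVP moves the barrier, counted from the reactant at its lowest located minimum, by 0.5 kcal/mol, which counts as about the same. For the remaining level, in electronic energy in the gas phase, the change from B3LYP-D3(BJ)/def2-SVP to ωB97X-D/6-311+G(d,p)//B3LYP-D3(BJ)/def2-SVP raises the barrier, counted from the reactant at its lowest located minimum, by 4.3 kcal/mol.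

Now the barriers themselves, in the same order of levels. In the calculation, one set of structures, the saddle point and the minima on both sides as optimised at B3LYP-D3(BJ)/def2-SVP, gives a barrier in electronic energy above the reactant at its lowest located minimum in the gas phase of 46.3 kcal/mol at B3LYP-D3(BJ)/def2-SVP, 50.7 kcal/mol at B3LYP/6-31G(d), 50.1 kcal/mol at M06-2X/6-311+G(d,p), 49.8 kcal/mol at M06-2X/def2-TZVP, 45.8 kcal/mol at PBE0-D3(BJ)/def2-TZVP and 50.6 kcal/mol at ωB97X-D/6-311+G(d,p).

What separates the two sides of the reaction once the molecules stand apart? The step carries a 6.8 kcal/mol reaction energy in electronic energy between the separate, relaxed molecules of the two sides at B3LYP-D3(BJ)/def2-SVP in the gas phase. Next comes a 7.2 kcal/mol reaction energy in electronic energy between the separate, relaxed molecules of the two sides at B3LYP/6-31G(d)//B3LYP-D3(BJ)/def2-SVP in the gas phase. The pair with one functional and two basis sets gives an 8.0 kcal/mol reaction energy in electronic energy between the separate, relaxed molecules of the two sides at M06-2X/6-311+G(d,p)//B3LYP-D3(BJ)/def2-SVP in the gas phase and a 6.4 kcal/mol reaction energy in electronic energy between the separate, relaxed molecules of the two sides at M06-2X/def2-TZVP//B3LYP-D3(BJ)/def2-SVP in the gas phase. The remaining two levels give a 9.4 kcal/mol reaction energy in electronic energy between the separate, relaxed molecules of the two sides at PBE0-D3(BJ)/def2-TZVP//B3LYP-D3(BJ)/def2-SVP in the gas phase and a 10.4 kcal/mol reaction energy in electronic energy between the separate, relaxed molecules of the two sides at ωB97X-D/6-311+G(d,p)//B3LYP-D3(BJ)/def2-SVP in the gas phase.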